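I start with what both paths share. The partners are the same: `COc1ccc([CH:5]=[N+:6]=[N-:7])cc1` and `FC(F)(F)[C:3]#[CH:8]`. The diazo carbon is C5, and it carries the methoxyphenyl ring. N6 is the middle nitrogen and N7 is the terminal one. The alkyne has two ends. C3 bears the trifluoromethyl group, and C8 bears a hydrogen. In either path the reacting atoms form a ring of five atoms at the transition state, and two bonds form. One of them starts at C5 and one at N7.

Now the fork. I can turn the alkyne round. In the substituted carbon at carbon path, C5-C3 forms and N7-C8 forms. That gives `COc1ccc([C@H:5]2[N:6]=[N:7][CH:8]=[C:3]2C(F)(F)F)cc1`, with the trifluoromethyl group next to the ring carbon that holds the aryl group. In the substituted carbon at nitrogen path, C5-C8 forms and N7-C3 forms. That gives `COc1ccc([C@H]2C=C(C(F)(F)F)N=N2)cc1`, with the trifluoromethyl group on the carbon bonded to nitrogen. Both products are five-membered rings with a nitrogen-nitrogen double bond.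

My questions are these. How far has each new bond come at the saddle point? How is charge spread over the alkyne carbons? How high is each barrier from the common zero?

I fix the terms before going on: by bond order is meant the Wiberg bond order in the IAO basis, by charge the IAO charge, at B3LYP-D3(BJ)/def2-SVP.

I take the substituted carbon at carbon path. Here C5-C3 has covered 26% of the way to its product bond order at the transition state of the substituted carbon at carbon path, and N7-C8 has covered 23% of the way to its product bond order. On the pair as a whole, at the transition state of the substituted carbon at carbon path, C5-C3 and N7-C8 are about equally far along. The alkyne carbons carry -0.14 e on C3 at the transition state of the substituted carbon at carbon path and -0.19 e on C8.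

Now I turn the alkyne and take the substituted carbon at nitrogen path. Here C5-C8 has covered 29% of the way to its product bond order at the transition state of the substituted carbon at nitrogen path, and N7-C3 has covered 21% of the way to its product bond order. The alkyne carbons carry -0.18 e on C8 and -0.14 e on C3.

Where along the way do the saddle points sit? In the calculation, the transition state is early in both paths. What of the diazo ends? There the two paths are about the same in the charge on C5 and the charge on N7, all at the transition state.

Now I need energies, and a convention comes with them: barriers are counted from the separated molecules; unless something else is named they are given in electronic energy, in the gas phase, at ωB97M-V/def2-TZVP//B3LYP-D3(BJ)/def2-SVP.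

How high are the two barriers? The computed result is that the barrier in electronic energy above the separated molecules at ωB97M-V/def2-TZVP//B3LYP-D3(BJ)/def2-SVP in the gas phase on the substituted carbon at nitrogen path, 10.1 kcal/mol, and that on the substituted carbon at carbon path, 9.2 kcal/mol, are about the same. As for the gap, the barrier in electronic energy above the separated molecules at ωB97M-V/def2-TZVP//B3LYP-D3(BJ)/def2-SVP in the gas phase of the substituted carbon at carbon path and that of the substituted carbon at nitrogen path lie 0.9 kcal/mol apart, which counts as about the same.

What about the product side? The two rings differ only in where the trifluoromethyl group sits. In the calculation the reaction energy in electronic energy between the separate, relaxed molecules of the two sides at ωB97M-V/def2-TZVP//B3LYP-D3(BJ)/def2-SVP in the gas phase on the substituted carbon at nitrogen path, -58.4 kcal/mol, and that on the substituted carbon at carbon path, -59.1 kcal/mol, are about the same.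

One more check, on the energies that belong to the geometries themselves. There the barrier in electronic energy above the separated molecules at B3LYP-D3(BJ)/def2-SVP in the gas phase on the substituted carbon at nitrogen path, 7.3 kcal/mol, is higher than that on the substituted carbon at carbon path, 5.4 kcal/mol.

My verdict on the fork: the substituted carbon at carbon path and the substituted carbon at nitrogen path lie too close to name a winner.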